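`C[N+:6](=[CH2:5])[N-:3]C(=O)c1ccccc1.FC(F)(F)[C:2]#[CH:7]`

Start with the drawing. The dipole is `[CH2:5]=[N+:6](C)[N-:3]C(=O)c1ccccc1`: N3 carries the benzoyl group, N6 carries a methyl group and stands between N3 and C5, and C5 is a plain methylene end. The partner in every case is a terminal alkyne, where C7 carries one hydrogen and C2 carries the group that changes from member to member. The trifluoromethyl reaction serves as the sample: `C[N+:6](=[CH2:5])[N-:3]C(=O)c1ccccc1.FC(F)(F)[C:2]#[CH:7]>>C[N:6]1[CH2:5][C:2](C(F)(F)F)=[CH:7][N:3]1C(=O)c1ccccc1`. C5-C2 forms and N3-C7 forms, C5-N6 drops to a single bond, and the triple bond between C2 and C7 ends up as the double bond of the product. That product, `C[N:6]1[CH2:5][C:2](C(F)(F)F)=[CH:7][N:3]1C(=O)c1ccccc1`, holds a five-membered ring with the two nitrogens side by side. All four members close this same ring with the same orientation, and the varied group ends up on the ring carbon next to C5.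

Now the alkynes. In `[CH:7]#[C:2]C(F)(F)F` the atom on C2 is the carbon of the trifluoromethyl group, which carries three fluorines, and in `[CH:7]#[C:2]C` it is the carbon of a plain methyl group. In `[CH:7]#[C:2]OC` and `[CH:7]#[C:2]SC` the atom on C2 is oxygen or sulfur, each carrying a methyl group. So the members fall into two pairs by the atom bound to C2. The dipole is the same throughout, and every change stands directly on an alkyne carbon that takes up a new bond.

What would a chemist guess from these drawings alone? The forecaster reasoned that a strong acceptor on C2 would lower the empty orbital of the alkyne and polarize it toward C7. That should suit the pairing of C7 with the nitrogen end, and the forecaster thought the trifluoromethyl member would gain from it. The forecaster reasoned that the methylthio group would lower the same orbital through the sulfur and would tolerate either polarization. It judged that the methyl group would do little either way. The forecaster argued that the methoxy group would be the strongest donor and that this ring closure would run against its natural polarity. C7 would have to bond to the nitrogen while the oxygen-bearing carbon bonded to C5, and that mismatch should cost energy. The forecaster expected the barriers to rise in the order trifluoromethyl, methylthio, methyl, methoxy.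

Now to the calculation, where energies are given in electronic energy at ωB97M-V/def2-TZVP//B3LYP-D3(BJ)/def2-SVP in the gas phase and a barrier is counted from the separated molecules, unless something else is named. On the barriers of the four members: the blind forecast that the barriers would rise in the order the trifluoromethyl member, the methylthio member, the methyl member and the methoxy member does not hold: in rising order of the barrier in electronic energy above the separated molecules at ωB97M-V/def2-TZVP//B3LYP-D3(BJ)/def2-SVP in the gas phase: the trifluoromethyl member, 6.5 kcal/mol; the methylthio member, 9.3 kcal/mol; the methoxy member, 12.5 kcal/mol; the methyl member, 14.6 kcal/mol. The spread comes to a range of 8.1 kcal/mol between the lowest and the highest value of the barrier in electronic energy above the separated molecules at ωB97M-V/def2-TZVP//B3LYP-D3(BJ)/def2-SVP in the gas phase in the series. A second count of the barriers gives a range of 8.0 kcal/mol between the lowest and the highest value of the barrier in electronic energy above the separated molecules at B3LYP-D3(BJ)/def2-SVP in the gas phase in the series.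

Next, the energy of the whole reaction. Across the four reactions, in rising order of the reaction energy in electronic energy between the separate, relaxed molecules of the two sides at ωB97M-V/def2-TZVP//B3LYP-D3(BJ)/def2-SVP in the gas phase: the methoxy member, -67.6 kcal/mol, and the trifluoromethyl member, -66.8 kcal/mol, about the same; the methylthio member, -61.3 kcal/mol; the methyl member, -58.7 kcal/mol. Does the reaction energy go along with the barrier here?

Among the four members, in four of the five pairs that differ in both, the lower barrier in electronic energy above the separated molecules at ωB97M-V/def2-TZVP//B3LYP-D3(BJ)/def2-SVP in the gas phase goes with the lower reaction energy between the separate, relaxed molecules of the two sides, in the other one with the higher; in one further pair the barrier differs though the reaction energy does not.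

Now for the charges. The charges are IAO charges and the bond orders are of Wiberg's kind, in the IAO basis, at B3LYP-D3(BJ)/def2-SVP. On the dipole side, the trifluoromethyl reaction has C5 with a charge of -0.15 e at the transition state of the trifluoromethyl member and N3 with a charge of -0.30 e. The methoxy reaction has C5 with a charge of -0.15 e at the transition state of the methoxy member and N3 with a charge of -0.31 e. Turning to the alkyne, in rising order of the charge on C2 at the transition state: the methylthio member, -0.26 e; the trifluoromethyl member, -0.16 e; the methyl member, -0.07 e; the methoxy member, 0.11 e. Does the charge on C2 go along with the barrier?

Among the four members, in four of the six pairs that differ in both, the lower barrier in electronic energy above the separated molecules at ωB97M-V/def2-TZVP//B3LYP-D3(BJ)/def2-SVP in the gas phase goes with the more negative charge on C2 at the transition state, in the other two with the more positive: the two do not go one way together.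

The terminal alkyne carbon comes next, with C7 with a charge of -0.12 e at the transition state of the trifluoromethyl member and C7 with a charge of -0.18 e at the transition state of the methyl member. The pair with oxygen and sulfur on C2 shows C7 with a charge of -0.20 e at the transition state of the methylthio member and C7 with a charge of -0.29 e at the transition state of the methoxy member. Does the charge on C7 go along with the barrier?

Among the four members, in four of the five pairs that differ in both, the lower barrier in electronic energy above the separated molecules at ωB97M-V/def2-TZVP//B3LYP-D3(BJ)/def2-SVP in the gas phase goes with the less negative charge on C7 at the transition state, in the other one with the more negative; in one further pair the barrier differs though that charge does not.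

Now the two new bonds. The transition state is early in all four members. The two forming bonds have made 23% of their change in bond order on average at the transition state of the trifluoromethyl member, and the two forming bonds have made 27% of their change in bond order on average at the transition state of the methyl member. The two forming bonds have made 25% of their change in bond order on average at the transition state of the methoxy member, and the two forming bonds have made 25% of their change in bond order on average at the transition state of the methylthio member. On how evenly the bonds change, in rising order of the synchronicity at the transition state: the methoxy member, 0.80, and the methyl member, 0.83, about the same; the trifluoromethyl member, 0.95, and the methylthio member, 0.97, about the same. C5-C2 and N3-C7 are about equally far along at the transition state of the trifluoromethyl member, and at the transition state of the methylthio member, C5-C2 and N3-C7 are about equally far along.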